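Seeing `COC(=O)[C:9]1=[CH:2][C@H:5]2[C@@H](C(N)=O)C[C@@H:4]1[O:6][C:7]2=O>>COC(=O)[C:9]1=[CH:4]C[C@H](C(N)=O)[CH:5]=[CH:2]1.O=[C:7]=[O:6]`, one thinks at once of the bridge that holds O6 and C7. The step drawn here, read from left to right, is a retro-Diels-Alder loss of carbon dioxide from the bicyclic adduct of a 2-pyrone and an alkene. The reactant has a six-membered carbocycle made of C9, C2, C5, the carbon bearing the amide group, a methylene carbon and C4. The ester group stands on C9, and C9 is doubly bonded to C2. C4 and C5 are the two bridgeheads: C4 carries the ring oxygen O6, C5 carries the carbonyl carbon C7, and O6 and C7 are bonded to each other. Two bonds must break, C4-O6 and C5-C7, and the fragment made of O6, C7 and the carbonyl oxygen leaves as carbon dioxide. In the same step O6-C7 rises to a double bond. C2-C9 drops to a single bond, while C5-C2 and C9-C4 rise to double bonds, so the product ring holds a conjugated diene with the ester group on C9.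

The forecaster reasoned that C4-O6 should be the weaker and more polar of the two breaking bonds. It reasoned that the ring oxygen could pull electrons toward the forming carbonyl. The forecaster argued that negative character at C5 would be stabilised by the neighbouring ester-conjugated alkene, and that C5-C7 would need to stretch less for that reason. The forecaster concluded that C4-O6 would be the longer of the two at the transition state. The forecaster assumed that extrusions from bicyclic lactones would need heating well above room temperature. It inferred a barrier of the height that such heating would call for. The forecaster judged that the freedom of the escaping small molecule would show only in part in the free energy, since the transition state should still be bound. The forecaster pictured both bonds partly stretched and the diene only partly formed. It concluded that the transition state would be central.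

All energies here rest on one convention: barriers are counted from the reactant at its lowest located minimum; unless something else is named they are given in free energy (low modes after Grimme, 1 atm), in the gas phase, at B3LYP-D3(BJ)/def2-TZVP//B3LYP-D3(BJ)/def2-SVP. The calculation gives a 25.2 kcal/mol barrier in free energy (low modes after Grimme, 1 atm) above the reactant at its lowest located minimum at B3LYP-D3(BJ)/def2-TZVP//B3LYP-D3(BJ)/def2-SVP in the gas phase. The blind forecast of 31.0 kcal/mol for the barrier in free energy (low modes after Grimme, 1 atm) above the reactant at its lowest located minimum at B3LYP-D3(BJ)/def2-TZVP//B3LYP-D3(BJ)/def2-SVP in the gas phase lies 5.8 kcal/mol over the calculated value. The balance of the whole step is a reaction energy in free energy (low modes after Grimme, 1 atm) between the separate, relaxed molecules of the two sides at B3LYP-D3(BJ)/def2-TZVP//B3LYP-D3(BJ)/def2-SVP in the gas phase that comes to -25.2 kcal/mol. The path runs in one stage, through a saddle point with a single imaginary frequency of 508i cm-1.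

The optimised structures place C5-C7 at 1.53 Å at the reactant end of the path and C5-C7 at 1.81 Å at the transition state. The forecast of 2.05 Å for C5-C7 is 0.24 Å longer than the calculated value. For the carbon-oxygen bond, the same two points on the path give C4-O6 at 1.46 Å at the reactant end of the path and C4-O6 at 2.17 Å at the transition state. The forecast of 2.25 Å for C4-O6 is 0.08 Å longer than the calculated value and counts as a hit.

The progress of each bond comes next, and by bond order is meant the Wiberg bond order in the IAO basis, by charge the IAO charge, at B3LYP-D3(BJ)/def2-SVP. The bond order of C4-O6 at the transition state, 0.27, is smaller than that of C5-C7, 0.56. C5-C7 stands at 40% of its change in bond order at the transition state, and C4-O6 stands at 70% of its change in bond order. Of the stretching of the two breaking bonds in the imaginary mode, C5-C7 makes up 65%. In the ring, the saddle point carries a C5-C2 bond order of 1.29 at the transition state, a C9-C4 bond order of 1.36 and a C2-C9 bond order of 1.39. The departing fragment has an O6-C7 bond order of 1.53. The two breaking bonds have made 55% of their change in bond order on average, with a synchronicity of 0.72 at the transition state. The blind forecast that the transition state would be central holds: the saddle point is central. On the same geometries the more reliable ωB97M-V/def2-TZVP puts this step's barrier 9.0 kcal/mol higher than B3LYP-D3(BJ)/def2-TZVP does. For steps of this kind ωB97M-V/def2-TZVP puts the reaction energy about 8 kcal/mol higher than B3LYP-D3(BJ)/def2-TZVP does, which would make it about -17 kcal/mol in free energy for this step.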